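The opening thought on seeing `CC(C)/[CH:3]=[S+:2]/[O-:7].C[C:4]#[C:9]Br>>CC(C)[C@@H:3]1[S:2][O:7][C:9](Br)=[C:4]1C` concerns the ring on the right: five atoms, C3, S2, O7, C9 and C4, closed by two new bonds, C3-C4 and O7-C9. As drawn, from left to right, this step is a 1,3-dipolar cycloaddition of a sulfine (a thiocarbonyl oxide) to an alkyne. Partner A is `CC(C)/[CH:3]=[S+:2]/[O-:7]`, which bears S2, C3 and O7, and partner B is `C[C:4]#[C:9]Br`, which bears C4 and C9. In the drawing of partner A, S2 bears the formal positive charge and O7 the formal negative charge. C3 carries the isopropyl group, C4 the methyl group and C9 the bromine. S2 stays bonded to both C3 and O7 in the product, and the three-atom chain stands whole inside the ring. The product keeps a carbon-carbon double bond between C4 and C9, while C3-S2 drops from a double to a single bond, and C3 is a stereocentre there.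

The forecaster reasoned that the linear triple bond would have to bend on the way to the transition state. It judged the sulfine a relatively stabilized dipole. The forecaster concluded from these two points that the barrier should sit in the range of unactivated additions to alkynes. The forecaster expected the two new bonds to differ in progress at the transition state. It reasoned that C3-C4 was the stronger bond and would be the more developed one. It expected O7-C9 to trail, since the weakly bound terminal oxygen had to close onto the halogenated carbon. The forecaster thought that the step should be strongly exothermic, with two pi bonds turned into two sigma bonds and a ring. It expected the transition state to come early for that reason, with both forming bonds still long and the alkyne only partly bent.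

The optimised saddle point comes next, one bond at a time. The carbon-carbon bond in the making shows C3-C4 measuring 2.31 Å at the transition state; the forecast of 2.25 Å for C3-C4 came out 0.06 Å too short, which counts as a hit. On the oxygen side, the same structure has O7-C9 measuring 2.14 Å; the forecast of 2.40 Å for O7-C9 came out 0.26 Å too long. The ring of the product closes with C3-C4 measuring 1.52 Å at the product end of the path and O7-C9 measuring 1.35 Å. Between reactants and product, the path runs in one stage.

By bond order is meant the Wiberg bond order in the IAO basis, by charge the IAO charge, at B3LYP-D3(BJ)/def2-SVP. The saddle point carries a C3-C4 bond order of 0.30 at the transition state and an O7-C9 bond order of 0.28. The bonds already present in the partners carry a C3-S2 bond order of 1.37, a C4-C9 bond order of 2.42 and an S2-O7 bond order of 1.16. Set against the whole way from reactants to product, C3-C4 stands at 30% of its change in bond order, and O7-C9 stands at 26% of its change in bond order. Over the pair, on average the two forming bonds stand at 28% of their change in bond order, with a synchronicity of 0.93 at the transition state. As for the look of the saddle point, the blind forecast that the transition state would be early holds: this is an early transition state.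

The charge count over the two molecules gives a net charge of 0.00 e on partner A at the transition state and a net charge of 0.00 e on partner B at the transition state. Atom by atom, the calculation places C3 with a charge of -0.37 e at the reactant end of the path beside C3 with a charge of -0.28 e at the transition state. At the other terminus of partner A stands O7 with a charge of -0.79 e at the reactant end of the path beside O7 with a charge of -0.70 e at the transition state.

The energies remain. Barriers are counted from the separated molecules; unless something else is named they are given in electronic energy, in the gas phase, at ωB97X-D/def2-TZVP//B3LYP-D3(BJ)/def2-SVP. The step as a whole comes with a reaction energy in electronic energy between the separate, relaxed molecules of the two sides at ωB97X-D/def2-TZVP//B3LYP-D3(BJ)/def2-SVP in the gas phase that comes to -52.5 kcal/mol. The climb itself divides into the cost of distortion and the interaction of the two partners. The 10.6 kcal/mol of electronic energy to distort partner A, the 13.5 kcal/mol of electronic energy to distort partner B and the electronic interaction energy of -10.1 kcal/mol between them add up to the barrier of 14.0 kcal/mol in electronic energy above the separated molecules at B3LYP-D3(BJ)/def2-SVP in the gas phase. Of the two distortion costs, the electronic distortion energy of partner A at B3LYP-D3(BJ)/def2-SVP in the gas phase, 10.6 kcal/mol, is smaller than that of partner B, 13.5 kcal/mol. Continuum media enter next: going from the gas phase to the SMD (solvation model based on density) continuum model of acetonitrile at B3LYP-D3(BJ)/def2-SVP, in electronic energy, raises the barrier, counted from the separated molecules, by 1.3 kcal/mol. For the other medium, going from the gas phase to the SMD (solvation model based on density) continuum model of toluene at B3LYP-D3(BJ)/def2-SVP, in electronic energy, raises the barrier, counted from the separated molecules, by 1.3 kcal/mol. The last question is how high the barrier stands. With the saddle point and the minima on both sides kept as optimised at B3LYP-D3(BJ)/def2-SVP, the barrier in electronic energy above the separated molecules in the gas phase comes to 14.0 kcal/mol at B3LYP-D3(BJ)/def2-SVP, 14.2 kcal/mol at PBE0-D3(BJ)/def2-SVP, 21.0 kcal/mol at PBE0-D3(BJ)/def2-TZVP, 19.6 kcal/mol at ωB97X-D/def2-SVP and 27.0 kcal/mol at ωB97X-D/def2-TZVP. The blind forecast of 22.0 kcal/mol for the barrier in electronic energy above the separated molecules at ωB97X-D/def2-TZVP//B3LYP-D3(BJ)/def2-SVP in the gas phase came out 5.0 kcal/mol too low.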